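Two bonds have to be made in `[CH:3]#[N+:6][NH-:5].CCC[C:1](C)=[CH2:9]>>CCC[C@:1]1(C)[NH:5][N:6]=[CH:3][CH2:9]1`: C3-C9 and N5-C1. Nothing is drawn as cut outright; the other changes on the board are changes of multiplicity. We read the left side slowly. In `[CH:3]#[N+:6][NH-:5]` the chain runs C3, N6, N5. C3 bears one hydrogen and a triple bond to N6, N6 carries the formal positive charge, and N5, with its one hydrogen, carries the formal negative charge. In `CCC[C:1](C)=[CH2:9]` C1 bears a methyl group and a propyl chain and stands doubly bonded to C9, a methylene end.

Now the right side, `CCC[C@:1]1(C)[NH:5][N:6]=[CH:3][CH2:9]1`. C3 is joined to C9, N5 is joined to C1, and the ring holds five atoms: C1, N5, N6, C3 and C9. C3-N6 is drawn as a double bond there, C9-C1 drops to a single bond, and both formal charges are gone. C1 now carries four different neighbours: the methyl group, the propyl chain, N5 and C9.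

As drawn, from left to right, this step is a 1,3-dipolar cycloaddition of a nitrile imine to an alkene.

Before we walk the path we settle our terms: here the level is B3LYP-D3(BJ)/def2-SVP in the gas phase, energies are told in electronic energy and a barrier is measured from the complex of the two partners, save where something else is named. Bond orders are Wiberg bond orders in the IAO basis and charges are IAO charges. With those terms on the board, we can ask for a place on the path, a height and a position for the transition state.

Where does the transition state lie? The transition state comes at 29% of the stretch of the path in which the bonds change. How high does it stand? The calculation gives a 10.4 kcal/mol barrier at B3LYP-D3(BJ)/def2-SVP in the gas phase, in electronic energy, above the complex of the two partners, and beside it stands a 12.7 kcal/mol barrier at ωB97M-V/def2-TZVP//B3LYP-D3(BJ)/def2-SVP in the gas phase, in electronic energy, above the complex of the two partners. Is it early or late? At the transition state the two forming bonds stand, on average, at 23% of their change in bond order; under 40% counts as early and over 60% as late, so it is early; the per cent of the stretch measures something else, the place on the way. The path has a single stage.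

We put our eyes on C3-C9 and N5-C1 at the transition state, where in the calculation once 29% of the stretch of the path in which the bonds change lies behind, the electronic energy at B3LYP-D3(BJ)/def2-SVP in the gas phase has come to 10.4 kcal/mol above the complex of the two partners; C3-C9 measures 2.28 Å (bond order 0.27), N5-C1 measures 2.50 Å (0.18). Then we come back to C3-C9 and N5-C1 once more: once 96% of that stretch lies behind, the energy has come to -42.8 kcal/mol; C3-C9 measures 1.53 Å (bond order 0.99), N5-C1 measures 1.75 Å (0.84). At 96% of that stretch the path is not yet at its end: the energy there lies 15.0 kcal/mol above the minimum at the product end of the path. The step carries a reaction energy of -57.8 kcal/mol at B3LYP-D3(BJ)/def2-SVP in the gas phase, in electronic energy, between the minima at the two ends of the path.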